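The question is what barrier and what reaction energy the step `c1csc([C:4]#[N+:8][O-:1])c1.COC[C:6]#[CH:3]>>COC[c:6]1[o:1][n:8][c:4](-c2cccs2)[cH:3]1` has at each of four levels of theory.

Two bonds have to be made, C4-C3 and O1-C6, and no bond is drawn as breaking. C4 is the carbon that carries the thiophene ring, and it is joined to N8 by the triple bond C4-N8. N8 bears the positive formal charge and O1 the negative one. In the other reactant, C3 is the carbon that carries a hydrogen, C6 is the carbon that carries the methoxymethyl group, and C3-C6 is the triple bond between them. In the product, O1, N8, C4, C3 and C6 make up a five-membered ring, with the thiophene ring on C4 and the methoxymethyl group on C6. C4-N8 and C3-C6, triple on the left, are ring bonds on the right, and N8-O1 stays as a ring bond.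

The step drawn here, read from left to right, is a 1,3-dipolar cycloaddition of a nitrile oxide to an alkyne.

The saddle point and the minima on both sides were optimised at B3LYP-D3(BJ)/def2-SVP in the gas phase. The reacting atoms at the saddle point form a ring of five atoms. Every other level below is a single point on those geometries: the structures stay as they are and the energy alone is evaluated anew.

Three things are open. How high is the barrier at the geometry's own level? What does the dispersion term do to it? And how far from that value does each other level stand?

Energies are given in electronic energy at B3LYP-D3(BJ)/def2-SVP in the gas phase and a barrier is counted from the separated molecules, unless something else is named. The step faces a barrier that comes to 8.8 kcal/mol in electronic energy above the separated molecules at B3LYP-D3(BJ)/def2-SVP in the gas phase. The calculation assigns the whole step a reaction energy that comes to -82.4 kcal/mol in electronic energy between the separate, relaxed molecules of the two sides at B3LYP-D3(BJ)/def2-SVP in the gas phase.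

The next level takes away the dispersion term and keeps the basis set. This calculation yields a barrier that comes to 14.3 kcal/mol in electronic energy above the separated molecules at B3LYP/def2-SVP//B3LYP-D3(BJ)/def2-SVP in the gas phase. For the whole step it has a reaction energy that comes to -76.5 kcal/mol in electronic energy between the separate, relaxed molecules of the two sides at B3LYP/def2-SVP//B3LYP-D3(BJ)/def2-SVP in the gas phase. At B3LYP-D3(BJ)/def2-SVP, in electronic energy, the D3(BJ) dispersion term lowers the barrier, counted from the separated molecules, by 5.5 kcal/mol.

A different basis set comes next, again with the dispersion term absent. With this basis set the step carries a barrier that comes to 12.0 kcal/mol in electronic energy above the separated molecules at B3LYP/6-31G(d)//B3LYP-D3(BJ)/def2-SVP in the gas phase. The step ends with a reaction energy that comes to -80.6 kcal/mol in electronic energy between the separate, relaxed molecules of the two sides at B3LYP/6-31G(d)//B3LYP-D3(BJ)/def2-SVP in the gas phase. Going from B3LYP-D3(BJ)/def2-SVP to B3LYP/6-31G(d)//B3LYP-D3(BJ)/def2-SVP, in electronic energy in the gas phase, raises the barrier, counted from the separated molecules, by 3.2 kcal/mol.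

The last level returns to the basis set and the dispersion term of the geometry's level and replaces the functional. The step now shows a barrier that comes to 9.0 kcal/mol in electronic energy above the separated molecules at PBE0-D3(BJ)/def2-SVP//B3LYP-D3(BJ)/def2-SVP in the gas phase. Its two ends are separated by a reaction energy that comes to -90.4 kcal/mol in electronic energy between the separate, relaxed molecules of the two sides at PBE0-D3(BJ)/def2-SVP//B3LYP-D3(BJ)/def2-SVP in the gas phase. Going from B3LYP-D3(BJ)/def2-SVP to PBE0-D3(BJ)/def2-SVP//B3LYP-D3(BJ)/def2-SVP, in electronic energy in the gas phase, moves the barrier, counted from the separated molecules, by 0.2 kcal/mol: the two values count as about the same.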